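What has to change between `C[C:1](C)=[N+:3]=[N-:6]` and `C[C:7](CO)=[CH2:4]` to reach `C[C:1]1(C)[N:3]=[N:6][CH2:4][C@:7]1(C)CO`? C1-C7 forms and N6-C4 forms. Those are the two new bonds. C1-N3 drops to a single bond and C7-C4 drops to a single bond as well. C1 carries two methyl groups. C7 carries a methyl group and a hydroxymethyl group, while C4 is a plain methylene end. In the product C1 and C7 are neighbours in the new ring and each holds four carbon or nitrogen partners. At the saddle point the reacting atoms C1, N3, N6, C4 and C7 form a ring of five atoms.

A drawing gives no height. Before any height is quoted, a sceptic asks what it refers to: which level, which medium, which kind of energy, which zero? For everything below, the level is B3LYP-D3(BJ)/def2-SVP in the gas phase and the energies are given in electronic energy, unless something else is named; a barrier is counted from the separated molecules. The saddle point and the minima on both sides were optimised there, and every other level named below is a single point on those structures.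

How high is the climb, then, and how does its value depend on the level that is asked? The answer comes as a series: keeping the structures of the saddle point and of the minima on both sides as B3LYP-D3(BJ)/def2-SVP gave them, the barrier in electronic energy above the separated molecules in the gas phase is 12.5 kcal/mol at B3LYP-D3(BJ)/def2-SVP, 22.4 kcal/mol at B3LYP/def2-SVP, 11.8 kcal/mol at B3LYP-D3(BJ)/6-31G(d), 15.9 kcal/mol at B3LYP-D3(BJ)/def2-TZVP, 14.9 kcal/mol at M06-2X/6-311+G(d,p) and 16.1 kcal/mol at ωB97X-D/6-311+G(d,p).

What does the step release once the ring is closed? The geometry's own level yields a reaction energy of -32.7 kcal/mol in electronic energy between the separate, relaxed molecules of the two sides at B3LYP-D3(BJ)/def2-SVP in the gas phase. With the dispersion term left out, the result is a reaction energy of -22.5 kcal/mol in electronic energy between the separate, relaxed molecules of the two sides at B3LYP/def2-SVP//B3LYP-D3(BJ)/def2-SVP in the gas phase. The two other basis sets follow: a reaction energy of -35.6 kcal/mol in electronic energy between the separate, relaxed molecules of the two sides at B3LYP-D3(BJ)/6-31G(d)//B3LYP-D3(BJ)/def2-SVP in the gas phase, then a reaction energy of -27.7 kcal/mol in electronic energy between the separate, relaxed molecules of the two sides at B3LYP-D3(BJ)/def2-TZVP//B3LYP-D3(BJ)/def2-SVP in the gas phase. The remaining two levels give a reaction energy of -40.2 kcal/mol in electronic energy between the separate, relaxed molecules of the two sides at M06-2X/6-311+G(d,p)//B3LYP-D3(BJ)/def2-SVP in the gas phase and a reaction energy of -39.9 kcal/mol in electronic energy between the separate, relaxed molecules of the two sides at ωB97X-D/6-311+G(d,p)//B3LYP-D3(BJ)/def2-SVP in the gas phase.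

Now the question a reader of any single quoted barrier has to put: by how much does each level differ from the geometry's own for this saddle point? Taken in the same order, in electronic energy in the gas phase, the change from B3LYP-D3(BJ)/def2-SVP to B3LYP/def2-SVP//B3LYP-D3(BJ)/def2-SVP raises the barrier, counted from the separated molecules, by 9.9 kcal/mol. Next, in electronic energy in the gas phase, the change from B3LYP-D3(BJ)/def2-SVP to B3LYP-D3(BJ)/6-31G(d)//B3LYP-D3(BJ)/def2-SVP moves the barrier, counted from the separated molecules, by 0.6 kcal/mol, which counts as about the same. For the triple-zeta basis, in electronic energy in the gas phase, the change from B3LYP-D3(BJ)/def2-SVP to B3LYP-D3(BJ)/def2-TZVP//B3LYP-D3(BJ)/def2-SVP raises the barrier, counted from the separated molecules, by 3.5 kcal/mol. Then, in electronic energy in the gas phase, the change from B3LYP-D3(BJ)/def2-SVP to M06-2X/6-311+G(d,p)//B3LYP-D3(BJ)/def2-SVP raises the barrier, counted from the separated molecules, by 2.4 kcal/mol. Finally, in electronic energy in the gas phase, the change from B3LYP-D3(BJ)/def2-SVP to ωB97X-D/6-311+G(d,p)//B3LYP-D3(BJ)/def2-SVP raises the barrier, counted from the separated molecules, by 3.7 kcal/mol.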